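Two molecules stand at the start, and the groups on their reacting atoms can be read directly from the drawing. The azide `Fc1ccc([N:3]=[N+:2]=[N-:8])cc1` has three nitrogens in a row. N3 carries the para-fluorophenyl ring, N2 stands in the middle, and N8 is the terminal nitrogen, with no substituent. The alkene `C[C:1](C(=O)C(F)(F)F)=[CH2:4]` has two carbons of quite unlike character. C1 bears a methyl group and a trifluoroacetyl group, while C4 is a bare methylene end. Either end of the azide can be paired with either end of the alkene, and this gives a fork with two branches from one pair of molecules.

Two bonds form on each branch. On the substituted carbon at terminal nitrogen path, drawn as `Fc1ccc([N:3]=[N+:2]=[N-:8])cc1.C[C:1](C(=O)C(F)(F)F)=[CH2:4]>>C[C@:1]1(C(=O)C(F)(F)F)[N:8]=[N:2][N:3](c2ccc(F)cc2)[CH2:4]1`, N3-C4 forms and N8-C1 forms, giving `C[C@@]1(C(=O)C(F)(F)F)CN(c2ccc(F)cc2)N=N1`. On the substituted carbon at substituted nitrogen path, drawn as `Fc1ccc([N:3]=[N+:2]=[N-:8])cc1.C[C:1](C(=O)C(F)(F)F)=[CH2:4]>>C[C@@:1]1(C(=O)C(F)(F)F)[N:3](c2ccc(F)cc2)[N:2]=[N:8][CH2:4]1`, N3-C1 forms and N8-C4 forms, giving `C[C@:1]1(C(=O)C(F)(F)F)[CH2:4][N:8]=[N:2][N:3]1c1ccc(F)cc1`. Each product holds a ring of five atoms, made of C1, C4 and the three nitrogens. In both rings C4-C1 drops to a single bond, and N3-N2 drops to a single bond as well. The two rings differ in their connections. In one, the nitrogen with the aryl ring is bonded to the methylene carbon. In the other, N3 is bonded to C1, and the carbon with the methyl and trifluoroacetyl groups stands next to the nitrogen with the aryl ring.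

From these structures alone, a reader would begin with the orbitals of the two partners. The forecaster reasoned that the ketone on C1 would pull density off C4. It reasoned that the empty orbital of the alkene would therefore be concentrated on C4. It reasoned that N3 would act as the nucleophilic end of the azide and that N8 would act as the electrophilic end. The best match would then put N3 onto C4 and N8 onto C1. The forecaster argued that N3 approaching C1 would force the aryl ring and the ketone group into close contact. Pairing N3 with the methylene C4 should avoid that contact. The forecaster expected that the substituted carbon at terminal nitrogen path would have the lower barrier.

Unless something else is named, an energy here is an electronic energy at ωB97M-V/def2-TZVP on geometries from B3LYP-D3(BJ)/def2-SVP in the gas phase and a barrier is counted from the separated molecules. The blind forecast that the substituted carbon at terminal nitrogen path would have the lower barrier does not hold: the barrier in electronic energy above the separated molecules at ωB97M-V/def2-TZVP//B3LYP-D3(BJ)/def2-SVP in the gas phase on the substituted carbon at terminal nitrogen path, 15.6 kcal/mol, and that on the substituted carbon at substituted nitrogen path, 15.9 kcal/mol, are about the same.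

The two transition states come next. At both, the reacting atoms form a ring of five atoms, and both are s-trans: the oxygen of the non-reacting carbonyl group on C1 lies on the side of its bond to C1 away from the double bond between C1 and C4. Charges are IAO charges and bond orders are Wiberg bond orders in the IAO basis, at B3LYP-D3(BJ)/def2-SVP. How far have the new bonds come at these saddle points? In the calculation, N3-C4 has made 43% of its change in bond order at the transition state of the substituted carbon at terminal nitrogen path, and N8-C1 has made 31% of its change in bond order. On the other branch, N3-C1 has made 26% of its change in bond order at the transition state of the substituted carbon at substituted nitrogen path, and N8-C4 has made 48% of its change in bond order. At the transition state of the substituted carbon at substituted nitrogen path, N3-C1 is less advanced than N8-C4. Placed along the reaction coordinate, the transition state is early in both paths.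

Returning to the two barriers, the barrier in electronic energy above the separated molecules at ωB97M-V/def2-TZVP//B3LYP-D3(BJ)/def2-SVP in the gas phase of the substituted carbon at substituted nitrogen path and that of the substituted carbon at terminal nitrogen path lie 0.3 kcal/mol apart, which counts as about the same. On that gap, the substituted carbon at terminal nitrogen path and the substituted carbon at substituted nitrogen path lie too close to name a winner.

The charges at the saddle points set the two branches side by side, atom by atom. At N3, the charge on N3 at the transition state of the substituted carbon at substituted nitrogen path, -0.18 e, is more negative than that at the transition state of the substituted carbon at terminal nitrogen path, -0.15 e. At N8, the charge on N8 at the transition state of the substituted carbon at terminal nitrogen path, -0.13 e, and that at the transition state of the substituted carbon at substituted nitrogen path, -0.13 e, are about the same. Among the carbons, the substituted carbon at terminal nitrogen path shows a charge of -0.22 e on C4 at the transition state of the substituted carbon at terminal nitrogen path and a charge of -0.05 e on C1. The substituted carbon at substituted nitrogen path shows a charge of -0.25 e on C4 at the transition state of the substituted carbon at substituted nitrogen path and a charge of -0.01 e on C1.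

What remains is the energy of the two rings relative to the starting pair. The reaction energy in electronic energy between the separate, relaxed molecules of the two sides at ωB97M-V/def2-TZVP//B3LYP-D3(BJ)/def2-SVP in the gas phase on the substituted carbon at terminal nitrogen path, -26.2 kcal/mol, and that on the substituted carbon at substituted nitrogen path, -25.7 kcal/mol, are about the same. A second pair of barriers stands beside the first, and in it the barrier in electronic energy above the separated molecules at B3LYP-D3(BJ)/def2-SVP in the gas phase on the substituted carbon at terminal nitrogen path, 9.7 kcal/mol, and that on the substituted carbon at substituted nitrogen path, 8.8 kcal/mol, are about the same.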